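A: The forecaster saw this and no number: `CC(=O)[C:4]1=[C:1](C)[C:3](=O)[C:6](=[O:5])[O:8]1>>CC(=O)[C:4]([C:1](C)=[C:3]=O)=[O:8].[C-:6]#[O+:5]`. The forecaster pictured C6 leaving with O5 as carbon monoxide, and it pictured the rest of the ring unfolding into an open chain. The step drawn here, read from left to right, is a loss of carbon monoxide from a furan-2,3-dione to an alpha-oxoketene.

B: Read the drawing for me.

A: The ring of the reactant has five atoms. C4 carries the acetyl group and C1 the methyl group. C3 and C6 each carry a carbonyl oxygen. Two ring bonds break, O8-C6 and C6-C3.

B: Which of those two did the forecaster take for the weaker one?

A: The forecaster argued that C6-C3 should be intrinsically weak between its two carbonyl carbons. It expected C1 and the methyl group to assist that cleavage by supporting ketene character at C3. The forecaster judged O8-C6 to be stronger, with partial double-bond character. The forecaster reasoned that O8 would become a ketone oxygen at C4 only once the electrons rearranged.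

B: And the shape of the transition state?

A: The forecaster expected a concerted but markedly asynchronous passage, with C6-C3 largely broken and O8-C6 only loosening. The forecaster reasoned that the stable product side would pull the transition state toward the middle. The forecaster concluded that the transition state would be central overall.

B: Where did its figure for the barrier come from?

A: The forecaster inferred it from the moderate heating it expected the step to need.

B: Now the calculation. What marks the saddle point?

A: The optimised structure has a single imaginary frequency of 222i cm-1.

B: Start with C6-C3.

A: The reactant has a C6-C3 distance of 1.56 Å at the reactant end of the path. The transition state has a C6-C3 distance of 2.12 Å at the transition state. The forecast of 2.05 Å for C6-C3 is 0.07 Å shorter than the calculated value and counts as a hit.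

B: And O8-C6?

A: In the ring we have an O8-C6 distance of 1.38 Å at the reactant end of the path. Computed for the transition state is an O8-C6 distance of 2.12 Å at the transition state. The forecast of 1.62 Å for O8-C6 is 0.50 Å shorter than the calculated value.

B: How high is the climb?

A: What follows is free energy (harmonic, 1 atm) at ωB97M-V/def2-TZVP on geometries from B3LYP-D3(BJ)/def2-SVP in the gas phase wherever nothing else is named, with each barrier counted from the minimum at the reactant end of the path. The barrier in free energy (harmonic, 1 atm) above the minimum at the reactant end of the path in the gas phase, always with the saddle point and the minima on both sides as optimised at B3LYP-D3(BJ)/def2-SVP, comes to 28.5 kcal/mol at B3LYP-D3(BJ)/def2-SVP, 24.9 kcal/mol at B3LYP-D3(BJ)/def2-TZVP, 27.3 kcal/mol at M06-2X/6-311+G(d,p), 30.4 kcal/mol at ωB97X-D/def2-TZVP and 28.1 kcal/mol at ωB97M-V/def2-TZVP. The blind forecast of 29.0 kcal/mol for the barrier in free energy (harmonic, 1 atm) above the minimum at the reactant end of the path at ωB97M-V/def2-TZVP//B3LYP-D3(BJ)/def2-SVP in the gas phase lies 0.9 kcal/mol over the calculated value and counts as a hit.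

B: And the two ends of the path?

A: The step comes with a 7.3 kcal/mol reaction energy in free energy (harmonic, 1 atm) between the minima at the two ends of the path at ωB97M-V/def2-TZVP//B3LYP-D3(BJ)/def2-SVP in the gas phase.

B: What happens with a continuum around the molecule?

A: Going from the gas phase to the SMD (solvation model based on density) continuum model of acetonitrile at B3LYP-D3(BJ)/def2-SVP, in electronic energy, raises the barrier, counted from the minimum at the reactant end of the path, by 4.8 kcal/mol. Going from the gas phase to the SMD (solvation model based on density) continuum model of toluene at B3LYP-D3(BJ)/def2-SVP, in electronic energy, raises the barrier, counted from the minimum at the reactant end of the path, by 3.0 kcal/mol.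

B: Back to the bonds. What do they look like at the transition state?

A: The charges are IAO charges and the bond orders are of Wiberg's kind, in the IAO basis, at B3LYP-D3(BJ)/def2-SVP. The two breaking bonds show O8-C6 with a bond order of 0.21 at the transition state and C6-C3 with a bond order of 0.33. Around the ring stand O8-C4 with a bond order of 1.58, C3-C1 with a bond order of 1.41 and C1-C4 with a bond order of 1.22. The leaving unit shows C6-O5 with a bond order of 2.41.

B: And the charges on the atoms of the breaking bonds?

A: For C6 the calculation has 0.47 e on C6 at the reactant end of the path and 0.26 e on C6 at the transition state. For O8 it has -0.32 e on O8 at the reactant end of the path and -0.42 e on O8 at the transition state. For C3 it has 0.30 e on C3 at the reactant end of the path and 0.43 e on C3 at the transition state.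

B: Which bond carries the motion across the saddle point?

A: Of the stretching of the two breaking bonds in the imaginary mode, C6-C3 makes up 63%.

B: Does the path come in parts?

A: Along the path the bonds change in one stage. The saddle point has a synchronicity of 0.88 at the transition state.

B: How far along are the two breaking bonds?

A: O8-C6 has covered 79% of the way to its product bond order at the transition state, and C6-C3 has covered 63% of the way to its product bond order. At the transition state, O8-C6 is further along than C6-C3. The blind forecast that C6-C3 would lead, with O8-C6 only loosening, does not hold. On average the two breaking bonds stand at 71% of their change in bond order at the transition state. The blind forecast that the transition state would be central does not hold: the transition state is late.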